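Two molecules meet here. The diene `CC[C:2]([CH:6]=[CH2:1])=[CH2:4]` carries its one substituent, an ethyl group, on C2. C2 is double-bonded to the methylene end C4, so C4 stands right beside the ethyl-bearing carbon. On its other side C2 is joined to C6, which bears a hydrogen and is double-bonded to the methylene end C1. C1 is thus separated from C2 by C6. The aldehyde `COC(=O)C[CH:7]=[O:5]` has its carbonyl carbon C7 double-bonded to O5. C7 carries a hydrogen and a methylene group, and that methylene links on to a methyl ester.

Which atoms can join? The carbon-oxygen double bond can add across the two diene ends in two senses, and a ring of six atoms closes in each. The para paths are drawn as `CC[C:2]([CH:6]=[CH2:1])=[CH2:4].COC(=O)C[CH:7]=[O:5]>>CC[C:2]1=[CH:6][CH2:1][C@@H:7](CC(=O)OC)[O:5][CH2:4]1`. Here C1-C7 forms and C4-O5 forms. The meta paths are drawn as `CC[C:2]([CH:6]=[CH2:1])=[CH2:4].COC(=O)C[CH:7]=[O:5]>>CC[C:2]1=[CH:6][CH2:1][O:5][C@H:7](CC(=O)OC)[CH2:4]1`. Here C4-C7 forms and C1-O5 forms. In both senses C2-C6 rises to a double bond and C1-C6, C2-C4 and C7-O5 drop to single bonds. Each sense goes by two names, endo and exo, and the bonds that form are the same under both names. That makes four paths: endo para, exo para, endo meta and exo meta.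

Which of the four should come first? The forecaster reasoned that the ethyl group on C2 would raise the filled orbital of the diene. It reasoned that the largest coefficient of that orbital would sit on C1, which is probably mistaken, as an alkyl group on C2 usually puts it on the adjacent end, C4. The forecaster assumed that the empty orbital of the aldehyde would be concentrated on C7 and not on O5. On the forecaster's premises, the best orbital match would then join C1 to C7 and let O5 close onto C4. The forecaster expected that both para paths would therefore lie below both meta paths. The forecaster expected that the endo path would lie below the exo path within each pair. It reasoned that the ester chain would gain weak contact with the diene in the endo arrangement. That endo gap should be smaller than the gap between para and meta. The sequence would then run endo para, exo para, endo meta, exo meta.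

Here the level is ωB97M-V/def2-TZVP//B3LYP-D3(BJ)/def2-SVP in the gas phase, energies are told in electronic energy and a barrier is measured from the separated molecules, save where something else is named. The blind forecast that the barriers would rise in the order the endo para path, the exo para path, the endo meta path and the exo meta path does not hold: in rising order of the barrier in electronic energy above the separated molecules at ωB97M-V/def2-TZVP//B3LYP-D3(BJ)/def2-SVP in the gas phase: the endo meta path, 22.1 kcal/mol, and the exo meta path, 22.8 kcal/mol, about the same; the endo para path, 23.9 kcal/mol, and the exo para path, 24.3 kcal/mol, about the same.

How far have the new bonds come at each saddle point? At each one the reacting atoms form a ring of six atoms. Bond orders are Wiberg bond orders in the IAO basis and charges are IAO charges, at B3LYP-D3(BJ)/def2-SVP. On the para side the optimised structures have lengths of 2.01 Å for C1-C7 and 2.05 Å for C4-O5 at the transition state of the endo para path and lengths of 2.04 Å for C1-C7 and 2.06 Å for C4-O5 at the transition state of the exo para path. On the meta side the saddle points show lengths of 2.04 Å for C4-C7 and 2.07 Å for C1-O5 at the transition state of the endo meta path and lengths of 2.03 Å for C4-C7 and 2.10 Å for C1-O5 at the transition state of the exo meta path. At the transition state of the exo meta path, C4-C7 is further along than C1-O5. The transition state is central in all four paths.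

Where do the two meta paths stand against each other? The barrier in electronic energy above the separated molecules at ωB97M-V/def2-TZVP//B3LYP-D3(BJ)/def2-SVP in the gas phase of the exo meta path and that of the endo meta path lie 0.7 kcal/mol apart, which counts as about the same. The endo meta path and the exo meta path lie too close to name a winner.

And across the fork? The two endo paths have a gap of their own: the barrier in electronic energy above the separated molecules at ωB97M-V/def2-TZVP//B3LYP-D3(BJ)/def2-SVP in the gas phase of the endo para path lies 1.8 kcal/mol above that of the endo meta path. Between the remaining pair named by the fork, the barrier in electronic energy above the separated molecules at ωB97M-V/def2-TZVP//B3LYP-D3(BJ)/def2-SVP in the gas phase of the endo meta path lies 2.2 kcal/mol below that of the exo para path. The series as a whole has a range of 2.2 kcal/mol between the lowest and the highest value of the barrier in electronic energy above the separated molecules at ωB97M-V/def2-TZVP//B3LYP-D3(BJ)/def2-SVP in the gas phase in the series.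

What do the reacting atoms carry at the saddle point? For the para side the calculation has a charge of 0.17 e on C7 at the transition state of the endo para path and a charge of -0.45 e on O5, and the diene ends there show a charge of -0.29 e on C1 and a charge of -0.14 e on C4. For the meta side there are a charge of 0.18 e on C7 at the transition state of the endo meta path and a charge of -0.45 e on O5, and the diene ends there show a charge of -0.30 e on C4 and a charge of -0.13 e on C1.

What about the two ring products against the starting molecules? In rising order of the reaction energy in electronic energy between the separate, relaxed molecules of the two sides at ωB97M-V/def2-TZVP//B3LYP-D3(BJ)/def2-SVP in the gas phase: the exo meta path, -29.4 kcal/mol, and the endo meta path, -29.3 kcal/mol, and the endo para path, -29.0 kcal/mol, and the exo para path, -29.0 kcal/mol, about the same.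

The barriers also have a second set of values. The calculation gives a barrier of 15.2 kcal/mol in electronic energy above the separated molecules at B3LYP-D3(BJ)/def2-SVP in the gas phase on the endo meta path. Beside it stands a barrier of 15.9 kcal/mol in electronic energy above the separated molecules at B3LYP-D3(BJ)/def2-SVP in the gas phase on the exo meta path. Then comes a barrier of 17.2 kcal/mol in electronic energy above the separated molecules at B3LYP-D3(BJ)/def2-SVP in the gas phase on the endo para path. Next comes a barrier of 16.6 kcal/mol in electronic energy above the separated molecules at B3LYP-D3(BJ)/def2-SVP in the gas phase on the exo para path.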